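`COC(=O)C[N+:4](=[CH2:6])[O-:7].C[C:3]#[C:9]Br`

The bonds change within a ring of five atoms: C6, N4 and O7 of `COC(=O)C[N+:4](=[CH2:6])[O-:7]`, and C3 and C9 of `C[C:3]#[C:9]Br`. In the first molecule C6 is a terminal methylene carbon drawn with a double bond to N4; N4 carries the formal positive charge, and O7, joined to N4 by a single bond, carries the formal negative charge. N4 also bears the methylene group that leads to the methyl ester. In the second molecule C3 bears the methyl group and C9 bears the bromine atom, and the two carbons are joined by a triple bond. Two bonds form: C6-C3 is a new bond between the two carbon ends, and O7-C9 is a new bond between the oxygen and the carbon that holds bromine. C6-N4 drops to a single bond. The triple bond of the alkyne is drawn as a double bond in the product, and both formal charges are gone. The outcome is `COC(=O)C[N:4]1[CH2:6][C:3](C)=[C:9](Br)[O:7]1`, a heterocycle in which the methyl group and the bromine atom stand on the two carbons of the remaining double bond.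

How high is the saddle point of this ring closure? What does the answer depend on, once the geometries are fixed? An energy needs a convention before it can be quoted: barriers are counted from the separated molecules; unless something else is named they are given in electronic energy, in the gas phase, at ωB97M-V/def2-TZVP//B3LYP-D3(BJ)/def2-SVP. Under this convention the calculation gives an 11.6 kcal/mol barrier in electronic energy above the separated molecules at ωB97M-V/def2-TZVP//B3LYP-D3(BJ)/def2-SVP in the gas phase.

What do other levels make of the same geometries? Side by side, with the saddle point and the minima on both sides kept as optimised at B3LYP-D3(BJ)/def2-SVP, the barrier in electronic energy above the separated molecules in the gas phase comes to 6.3 kcal/mol at B3LYP-D3(BJ)/def2-SVP, 4.8 kcal/mol at B3LYP-D3(BJ)/6-31G(d), 12.8 kcal/mol at M06-2X/def2-TZVP, 6.2 kcal/mol at PBE0-D3(BJ)/def2-SVP and 11.6 kcal/mol at ωB97M-V/def2-TZVP. Each value can also be read as a shift against the level of the geometry. Set against B3LYP-D3(BJ)/def2-SVP, B3LYP-D3(BJ)/6-31G(d)//B3LYP-D3(BJ)/def2-SVP lowers the barrier, counted from the separated molecules, by 1.5 kcal/mol, both in electronic energy in the gas phase. Set against B3LYP-D3(BJ)/def2-SVP, PBE0-D3(BJ)/def2-SVP//B3LYP-D3(BJ)/def2-SVP moves the barrier, counted from the separated molecules, by 0.2 kcal/mol, which counts as about the same, both in electronic energy in the gas phase. Set against B3LYP-D3(BJ)/def2-SVP, M06-2X/def2-TZVP//B3LYP-D3(BJ)/def2-SVP raises the barrier, counted from the separated molecules, by 6.5 kcal/mol, both in electronic energy in the gas phase.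

What does a continuum around the molecules do to the number? Going from the gas phase to a conductor-like polarizable continuum model of toluene at B3LYP-D3(BJ)/def2-SVP, in electronic energy, raises the barrier, counted from the separated molecules, by 1.9 kcal/mol. Going from the gas phase to the SMD (solvation model based on density) continuum model of toluene at B3LYP-D3(BJ)/def2-SVP, in electronic energy, raises the barrier, counted from the separated molecules, by 2.0 kcal/mol. Going from the gas phase to a conductor-like polarizable continuum model of acetonitrile at B3LYP-D3(BJ)/def2-SVP, in electronic energy, raises the barrier, counted from the separated molecules, by 3.5 kcal/mol. Going from the gas phase to the SMD (solvation model based on density) continuum model of acetonitrile at B3LYP-D3(BJ)/def2-SVP, in electronic energy, raises the barrier, counted from the separated molecules, by 3.0 kcal/mol.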